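`C[C:9](C)([S@@+:5](c1cccc(Cl)c1)[CH2-:7])[CH3:8]`

Question: how high is the barrier of the step below, and how far does that number differ from one level of theory to another?

In the reactant, sulfur S5 bears a formal positive charge and three groups: a methylene carbon C7 with a formal negative charge, a phenyl ring with chlorine meta to sulfur, and a tert-butyl group attached through its central carbon C9. C9 holds three methyl groups. One of these is C8, and H8 is one of the hydrogens on C8. The reaction as drawn is `C[C:9](C)([S@@+:5](c1cccc(Cl)c1)[CH2-:7])[CH3:8]>>Clc1cccc([S:5][CH3:7])c1.C[C:9](C)=[CH2:8]`.

The step drawn here, read from left to right, is an alpha',beta elimination of a free sulfonium ylide over five centres, the ylide carbon taking the beta hydrogen, giving an alkene and a sulfide. Reading the two sides against each other, H8-C7 forms, H8-C8 breaks and C9-S5 breaks, while C8-C9 rises to a double bond. The charge-separated reactant gives two neutral molecules, and the aryl ring stays on S5.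

The saddle point and the minima on both sides were optimised at B3LYP-D3(BJ)/def2-SVP, and every other level named below is a single point on those geometries. Energies are given in electronic energy at B3LYP-D3(BJ)/def2-SVP in the gas phase and a barrier is counted from the reactant at its lowest located minimum, unless something else is named. Three questions are open. What does each other level do to the barrier? What barrier stands at each level? What reaction energy stands at each level?

Start with a change of basis set alone: set against B3LYP-D3(BJ)/def2-SVP, B3LYP-D3(BJ)/def2-TZVP//B3LYP-D3(BJ)/def2-SVP raises the barrier, counted from the reactant at its lowest located minimum, by 3.2 kcal/mol; both barriers are in electronic energy in the gas phase. Now the basis set stays and the functional changes. Take one such level: set against B3LYP-D3(BJ)/def2-SVP, PBE0-D3(BJ)/def2-SVP//B3LYP-D3(BJ)/def2-SVP raises the barrier, counted from the reactant at its lowest located minimum, by 1.9 kcal/mol; both barriers are in electronic energy in the gas phase. Take another: set against B3LYP-D3(BJ)/def2-SVP, ωB97X-D/def2-SVP//B3LYP-D3(BJ)/def2-SVP raises the barrier, counted from the reactant at its lowest located minimum, by 5.1 kcal/mol; both barriers are in electronic energy in the gas phase. Two levels remain that change functional and basis set at once. In one case, set against B3LYP-D3(BJ)/def2-SVP, ωB97X-D/6-311+G(d,p)//B3LYP-D3(BJ)/def2-SVP raises the barrier, counted from the reactant at its lowest located minimum, by 6.3 kcal/mol; both barriers are in electronic energy in the gas phase. In the other, set against B3LYP-D3(BJ)/def2-SVP, M06-2X/6-31G(d)//B3LYP-D3(BJ)/def2-SVP raises the barrier, counted from the reactant at its lowest located minimum, by 6.6 kcal/mol; both barriers are in electronic energy in the gas phase.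

The barriers themselves come in the same order, beginning at the level of the geometry, where the step has a 9.5 kcal/mol barrier in electronic energy above the reactant at its lowest located minimum at B3LYP-D3(BJ)/def2-SVP in the gas phase. The basis-set change gives a 12.7 kcal/mol barrier in electronic energy above the reactant at its lowest located minimum at B3LYP-D3(BJ)/def2-TZVP//B3LYP-D3(BJ)/def2-SVP in the gas phase. The calculation next has an 11.4 kcal/mol barrier in electronic energy above the reactant at its lowest located minimum at PBE0-D3(BJ)/def2-SVP//B3LYP-D3(BJ)/def2-SVP in the gas phase. Then comes a 14.6 kcal/mol barrier in electronic energy above the reactant at its lowest located minimum at ωB97X-D/def2-SVP//B3LYP-D3(BJ)/def2-SVP in the gas phase. The remaining two are a 15.8 kcal/mol barrier in electronic energy above the reactant at its lowest located minimum at ωB97X-D/6-311+G(d,p)//B3LYP-D3(BJ)/def2-SVP in the gas phase and a 16.1 kcal/mol barrier in electronic energy above the reactant at its lowest located minimum at M06-2X/6-31G(d)//B3LYP-D3(BJ)/def2-SVP in the gas phase.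

Now the reaction as a whole, from the ylide to the sulfide and the alkene. The step has a reaction energy of -33.3 kcal/mol in electronic energy between the separate, relaxed molecules of the two sides at B3LYP-D3(BJ)/def2-SVP in the gas phase. Next stands a reaction energy of -31.9 kcal/mol in electronic energy between the separate, relaxed molecules of the two sides at B3LYP-D3(BJ)/def2-TZVP//B3LYP-D3(BJ)/def2-SVP in the gas phase. The order goes on with a reaction energy of -29.1 kcal/mol in electronic energy between the separate, relaxed molecules of the two sides at PBE0-D3(BJ)/def2-SVP//B3LYP-D3(BJ)/def2-SVP in the gas phase. Then comes a reaction energy of -33.8 kcal/mol in electronic energy between the separate, relaxed molecules of the two sides at ωB97X-D/def2-SVP//B3LYP-D3(BJ)/def2-SVP in the gas phase. The remaining two are a reaction energy of -34.8 kcal/mol in electronic energy between the separate, relaxed molecules of the two sides at ωB97X-D/6-311+G(d,p)//B3LYP-D3(BJ)/def2-SVP in the gas phase and a reaction energy of -35.0 kcal/mol in electronic energy between the separate, relaxed molecules of the two sides at M06-2X/6-31G(d)//B3LYP-D3(BJ)/def2-SVP in the gas phase.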